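Student: When someone quotes "the barrier" for this cycloaddition, which number do they mean?

Tutor: Start with the drawn structures. In `c1coc([C:3]([CH:2]=[CH2:1])=[O:8])c1` the carbonyl carbon C3 carries a furan ring on one side and the vinyl group on the other, and C1 is the unsubstituted methylene end of that vinyl group. The partner `C1C[CH:6]=[CH:7]1` is a four-membered ring whose double bond C7-C6 bears only hydrogens and is flanked by two methylene groups. C1-C7 forms and O8-C6 forms. C1-C2 drops to a single bond, C3-O8 drops to a single bond, C7-C6 drops to a single bond, and C2-C3 rises to a double bond. The reacting atoms make a ring of six atoms at the saddle point, in the exo shape, and the product is `C1=C(c2ccco2)O[C@@H]2CC[C@@H]2C1`.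

Before any number, here is what a forecaster working from the structures alone expected. The forecaster reasoned that the barrier would depend mainly on how well the alkene donates into the enone. It thought that the small ring would bring the barrier down against an open-chain alkene, while the furyl group should push the other way. The enone was also expected to pay something for taking up its cisoid form. For the reaction energy the forecaster argued that two pi bonds would be traded for two sigma bonds, and that the ring double bond would become a cyclobutane edge. It reasoned that the lost enone conjugation and the new fused bicycle should offset part of that.

Now the convention: barriers are counted from the separated molecules; unless something else is named they are given in electronic energy, in the gas phase, at ωB97M-V/def2-TZVP//B3LYP-D3(BJ)/def2-SVP. With that fixed, the calculation finds a 20.3 kcal/mol barrier in electronic energy above the separated molecules at ωB97M-V/def2-TZVP//B3LYP-D3(BJ)/def2-SVP in the gas phase. On this height, the blind forecast of 23.0 kcal/mol for the barrier in electronic energy above the separated molecules at ωB97M-V/def2-TZVP//B3LYP-D3(BJ)/def2-SVP in the gas phase came out 2.7 kcal/mol too high. The change from reactants to product appears as a reaction energy in electronic energy between the separate, relaxed molecules of the two sides at ωB97M-V/def2-TZVP//B3LYP-D3(BJ)/def2-SVP in the gas phase that comes to -34.6 kcal/mol. The blind forecast of -26.0 kcal/mol for the reaction energy in electronic energy between the separate, relaxed molecules of the two sides at ωB97M-V/def2-TZVP//B3LYP-D3(BJ)/def2-SVP in the gas phase came out 8.6 kcal/mol too high.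

The starting point of the count can be moved. The two partners form a complex, and from it the same saddle point stands as a 25.5 kcal/mol barrier in electronic energy above the complex of the two partners at ωB97M-V/def2-TZVP//B3LYP-D3(BJ)/def2-SVP in the gas phase.

The level can be changed too: keeping the structures of the saddle point and of the minima on both sides as B3LYP-D3(BJ)/def2-SVP gave them, the barrier in electronic energy above the separated molecules in the gas phase is 14.2 kcal/mol at B3LYP-D3(BJ)/def2-SVP, 17.2 kcal/mol at M06-2X/6-31G(d), 12.4 kcal/mol at PBE0-D3(BJ)/def2-SVP, 20.1 kcal/mol at ωB97X-D/6-311+G(d,p) and 20.3 kcal/mol at ωB97M-V/def2-TZVP.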